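Notes for later, one rearrangement. Start at the reactant end, with the reaction as drawn: `C[C:5](=C\[O-])/[N+:8](=[CH:7]/N)[CH3:3]>>C/[C:5](C=O)=[N:8]\[CH:7](N)[CH3:3]`. The same atoms stand on both sides of the arrow, so this is a rearrangement of one molecule.

Left side. N8 carries the formal plus charge and has three neighbours: C5 by a single bond, C7 by a double bond, and the methyl carbon C3. C7 bears one hydrogen and an amino group. C5 bears a methyl group of its own and is double-bonded to a carbon that holds the oxygen with the formal minus charge. C3 and C7 are both bonded to N8, so the gap to close runs across one atom.

Right side. Both formal charges are gone. That oxygen now belongs to an aldehyde group on C5, N8 has two neighbours, C5 and C7, and C3 is bonded to C7, which keeps its hydrogen and its amino group.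

Reading the labels across the arrow: C7-C3 forms and C3-N8 breaks, one new bond and one lost, so the methyl group goes from N8 to the neighbouring C7. C5-N8 rises to a double bond and C7-N8 drops to a single bond; the bond from C5 to the carbon that holds the oxygen also drops to a single bond, and that carbon's bond to the oxygen rises to a double bond. The transition state has a ring of three atoms, C3, N8 and C7, and C5-N8 lies outside it.

Conventions for all that comes: barriers are counted from the minimum at the reactant end of the path; unless something else is named they are given in electronic energy, in the gas phase, at B3LYP-D3(BJ)/def2-SVP. Also, by bond order is meant the Wiberg bond order in the IAO basis.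

The atom to watch along the path is C3, and the two bonds to read are C3-N8 and C7-C3. 3% into the stretch of the path in which the bonds change, the electronic energy at B3LYP-D3(BJ)/def2-SVP in the gas phase stands at 32.6 kcal/mol above the minimum at the reactant end of the path; C7-C3 is 2.25 Å long (bond order 0.05), C3-N8 is 1.56 Å long (0.90).

Where along this stretch does the transition state lie? The transition state comes at 34% of the stretch of the path in which the bonds change. Judged by how far the bond changes have come, the transition state is early.

How high does it stand? The calculation gives a 47.9 kcal/mol barrier in electronic energy above the minimum at the reactant end of the path at B3LYP-D3(BJ)/def2-SVP in the gas phase. Beside that stands a 45.4 kcal/mol barrier in electronic energy above the minimum at the reactant end of the path at ωB97M-V/def2-TZVP//B3LYP-D3(BJ)/def2-SVP in the gas phase. The path has a single stage.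

Past the transition state, back to C3 and the same two bonds, C3-N8 and C7-C3. 76% into the stretch of the path in which the bonds change, the electronic energy at B3LYP-D3(BJ)/def2-SVP in the gas phase stands at 18.6 kcal/mol above the minimum at the reactant end of the path; C7-C3 is 1.92 Å long (bond order 0.74), C3-N8 is 2.17 Å long (0.07).

At 76% of that stretch the path is not yet at its end: the energy there lies 38.0 kcal/mol above the minimum at the product end of the path. The calculation finds a reaction energy in electronic energy between the minima at the two ends of the path at B3LYP-D3(BJ)/def2-SVP in the gas phase that comes to -19.4 kcal/mol.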